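`C[NH:7][C:1](=O)[CH2:6]C`

The bond C6-H7 has to be made and the bonds N7-H7 and C6-C1 have to be broken in the reaction `C[NH:7][C:1](=O)[CH2:6]C>>C[CH3:6].C[N:7]=[C:1]=O`. The steps of its class are taken from two public data sets and computed anew: those in which the same pattern of bonds between the same elements forms, breaks and changes in order. The single reactant, `C[CH2:6][C:1](=O)[NH:7]C`, is a secondary amide. Its carbonyl carbon C1 carries a double bond to oxygen, a single bond to N7 and a single bond to C6. N7 is the amide nitrogen: it bears a methyl group, the hydrogen H7 and C1, and H7 is the one hydrogen on this nitrogen. C6 is a methylene carbon: it bears two hydrogens, a methyl group and C1, so the ethyl group of the amide is attached to the carbonyl carbon through C6. The reactant contains no ring and no formal charge. The reacting atoms are C1, N7, H7 and C6, and at the saddle point they form a ring of four atoms, in which H7 stands between N7 and C6 and C1 is joined to both of these heavy atoms. The step splits one molecule into two. One product is ethane, `C[CH3:6]`, in which C6 bears the former H7 in place of C1. The other is methyl isocyanate, `C[N:7]=[C:1]=O`, in which C1-N7 rises to a double bond; C1 now bears two double bonds, one to N7 and one to oxygen, and N7 bears its methyl group and C1. The oxygen atom stays doubly bonded to C1 as drawn, and both methyl groups are carried through unchanged. Gas phase, electronic energies, barriers from the minimum at the reactant end of the path; the geometries come from B3LYP-D3(BJ)/def2-SVP. This step's barrier is 85.4 kcal/mol at M06-2X/def2-TZVP and 85.6 kcal/mol at ωB97M-V/def2-TZVP: it moves by +0.2 kcal/mol. The 175 steps of its class computed alike show -0.5 kcal/mol in the median for that change, eight of ten between -2.0 kcal/mol and +0.7 kcal/mol: this step lies inside that span. Between M06-2X/def2-TZVP and ωB97M-V/def2-TZVP the class's median move is small, -0.5 kcal/mol: on a next step of this class computed alike it is the allowance that counts: 1.5 kcal/mol around the barrier at M06-2X/def2-TZVP with the median added, as in eight of ten or more of these steps. On this step itself 85.4 kcal/mol with the median added gives 84.9 kcal/mol, 0.7 kcal/mol from the 85.6 kcal/mol at ωB97M-V/def2-TZVP: within that allowance; with nothing added the two barriers lie 0.2 kcal/mol apart; this step is itself among the 175 steps counted.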